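Right, the drawing first. `Cl[C:5](CCCC/[CH:6]=[CH:8]/[CH:2]=[CH2:3])=[CH2:4]>>Cl[C@@:5]12CCCC[C@@H:6]1[CH:8]=[CH:2][CH2:3][CH2:4]2` Chlorine sits on C5. C5 also holds the methylene end C4 through a double bond. The same carbon starts a chain of four methylene groups, and that chain ends at C6. C6 carries one hydrogen and is double-bonded to C8. C8 is singly bonded to C2, and C2 is double-bonded to the methylene end C3. So I have one chain with both reacting units in it, and chlorine is the one atom there besides carbon and hydrogen.

The step drawn here, read from left to right, is an intramolecular Diels-Alder reaction.

Now I read the right-hand side. Two bonds form: C3-C4 and C6-C5. C4-C5 drops to a single bond. C3-C2 drops to a single bond. C8-C6 drops to a single bond. C2-C8 rises to a double bond. The drawn product has two fused six-membered rings. The four methylene groups sit in one of them. The other ring holds the new double bond. The shared bond is C6-C5, so chlorine ends up on a ring-fusion carbon. C6 keeps its hydrogen.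

I have the bonds. Now I need the energies.

Unless something else is named, barriers are counted from the minimum at the reactant end of the path and given in electronic energy, in the gas phase, at B3LYP-D3(BJ)/def2-SVP. The bond orders are of Wiberg's kind, in the IAO basis and the charges are IAO charges.

I keep my eye on C3-C4 and C6-C5 from here on. At 2% of the stretch of the path in which the bonds change, the electronic energy at B3LYP-D3(BJ)/def2-SVP in the gas phase is 10.0 kcal/mol above the minimum at the reactant end of the path, with C3-C4 at 2.60 Å (bond order 0.07), C6-C5 at 2.82 Å (0.04).

The path runs in one stage. The ring fusion at the transition state is cis.

Where does the transition state lie? The transition state lies at 43% of the stretch of the path in which the bonds change.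

How high is the barrier there? The calculation gives a barrier that comes to 21.5 kcal/mol above the minimum at the reactant end of the path, in electronic energy at B3LYP-D3(BJ)/def2-SVP in the gas phase. Beside it the calculation places a barrier that comes to 26.9 kcal/mol above the minimum at the reactant end of the path, in electronic energy at ωB97M-V/def2-TZVP//B3LYP-D3(BJ)/def2-SVP in the gas phase.

I turn to the forming bonds. How far have they come at the transition state? The two forming bonds have made 37% of their change in bond order at the transition state, on average: by that measure (under 40% early, over 60% late) it is early; where it lies on the way, in per cent of the stretch, is another measure.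

I go one point on and read C3-C4 and C6-C5 again. At 49% of the stretch of the path in which the bonds change, the electronic energy at B3LYP-D3(BJ)/def2-SVP in the gas phase is 20.5 kcal/mol above the minimum at the reactant end of the path, with C3-C4 at 2.01 Å (bond order 0.57), C6-C5 at 2.39 Å (0.38).

The path goes on beyond the point at 49% of that stretch: the energy there is still 60.6 kcal/mol above the minimum at the product end of the path. In the calculation the step has a reaction energy of -40.1 kcal/mol between the minima at the two ends of the path, in electronic energy at B3LYP-D3(BJ)/def2-SVP in the gas phase.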